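What sits on the reacting atoms, before anything else is claimed? The reaction as drawn is `C/[N+:1]([O-:2])=[CH:8]/c1ccc(Cl)cc1.C1CC1[C:9]#[CH:6]>>C[N:1]1[O:2][CH:6]=[C:9](C2CC2)[C@H:8]1c1ccc(Cl)cc1`. On the left, C8 carries a para-chlorophenyl ring and one hydrogen and is joined by a double bond to N1. N1 carries a methyl group and O2, and the drawing gives N1 a positive and O2 a negative formal charge. In the second molecule, C9 carries a cyclopropyl ring, C6 carries one hydrogen, and a triple bond joins the two. As drawn, from left to right, this step is a 1,3-dipolar cycloaddition of a nitrone to an alkyne. Read from the drawing, two bonds form: C8-C9 and O2-C6. C8-N1 drops to a single bond, and C9-C6 stands as a double bond in the product.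

None of this tells what the step costs. At the saddle point the reacting atoms form a ring of five atoms. That saddle point and the minima on both sides were optimised at B3LYP-D3(BJ)/def2-SVP in the gas phase, and every other level named below is a single point on those geometries. Two questions stay open. How far does the barrier differ from one level to another? And what number does each level give? Unless something else is named, an energy here is an electronic energy at B3LYP-D3(BJ)/def2-SVP in the gas phase and a barrier is counted from the separated molecules.

What has to be known is what each level does, one at a time. What does a second basis set do, with one functional held fixed? Here with B3LYP-D3(BJ)/def2-SVP as the reference, B3LYP-D3(BJ)/def2-TZVP//B3LYP-D3(BJ)/def2-SVP gives a barrier, counted from the separated molecules, that is 5.3 kcal/mol higher, in electronic energy in the gas phase. And another functional on that same basis set? In the calculation, with B3LYP-D3(BJ)/def2-SVP as the reference, PBE0-D3(BJ)/def2-TZVP//B3LYP-D3(BJ)/def2-SVP gives a barrier, counted from the separated molecules, that is 3.3 kcal/mol higher, in electronic energy in the gas phase. A third functional on that basis set needs the same check: with B3LYP-D3(BJ)/def2-SVP as the reference, ωB97X-D/def2-TZVP//B3LYP-D3(BJ)/def2-SVP gives a barrier, counted from the separated molecules, that is 7.1 kcal/mol higher, in electronic energy in the gas phase. Last comes a level that differs in functional and basis set alike: with B3LYP-D3(BJ)/def2-SVP as the reference, M06-2X/6-311+G(d,p)//B3LYP-D3(BJ)/def2-SVP gives a barrier, counted from the separated molecules, that is 4.2 kcal/mol higher, in electronic energy in the gas phase.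

Shifts leave open where the barrier itself lies, so the values have to be brought in the same order. The calculation opens with a barrier that comes to 12.2 kcal/mol above the separated molecules, in electronic energy at B3LYP-D3(BJ)/def2-SVP in the gas phase. Next stands a barrier that comes to 17.5 kcal/mol above the separated molecules, in electronic energy at B3LYP-D3(BJ)/def2-TZVP//B3LYP-D3(BJ)/def2-SVP in the gas phase. Then comes a barrier that comes to 15.5 kcal/mol above the separated molecules, in electronic energy at PBE0-D3(BJ)/def2-TZVP//B3LYP-D3(BJ)/def2-SVP in the gas phase. After it appears a barrier that comes to 19.3 kcal/mol above the separated molecules, in electronic energy at ωB97X-D/def2-TZVP//B3LYP-D3(BJ)/def2-SVP in the gas phase. The list closes with a barrier that comes to 16.4 kcal/mol above the separated molecules, in electronic energy at M06-2X/6-311+G(d,p)//B3LYP-D3(BJ)/def2-SVP in the gas phase.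

What remains to ask is how the two ends of the step lie against each other. The computed answer starts with a reaction energy that comes to -43.3 kcal/mol between the separate, relaxed molecules of the two sides, in electronic energy at B3LYP-D3(BJ)/def2-SVP in the gas phase. Next stands a reaction energy that comes to -35.7 kcal/mol between the separate, relaxed molecules of the two sides, in electronic energy at B3LYP-D3(BJ)/def2-TZVP//B3LYP-D3(BJ)/def2-SVP in the gas phase. Then comes a reaction energy that comes to -44.9 kcal/mol between the separate, relaxed molecules of the two sides, in electronic energy at PBE0-D3(BJ)/def2-TZVP//B3LYP-D3(BJ)/def2-SVP in the gas phase. After it appears a reaction energy that comes to -43.3 kcal/mol between the separate, relaxed molecules of the two sides, in electronic energy at ωB97X-D/def2-TZVP//B3LYP-D3(BJ)/def2-SVP in the gas phase. The list closes with a reaction energy that comes to -43.6 kcal/mol between the separate, relaxed molecules of the two sides, in electronic energy at M06-2X/6-311+G(d,p)//B3LYP-D3(BJ)/def2-SVP in the gas phase.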